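`CC[C:7](=[O:5])/[C:3](F)=[C:2](/C)[O:1][C:9](C)=O`

The forecaster thought of an acyl transfer inside one molecule at the first look at the structures. The forecaster pictured C9 letting go of the enol oxygen O1 and being picked up by the ketone oxygen O5 at the far end of the conjugated enone.

The step as drawn is `CC[C:7](=[O:5])/[C:3](F)=[C:2](/C)[O:1][C:9](C)=O>>CC/[C:7]([O:5][C:9](C)=O)=[C:3](\F)[C:2](C)=[O:1]`. The O1-C9 bond breaks and the O5-C9 bond forms. C7-C3 and C2-O1 rise to double bonds, and C3-C2 and O5-C7 drop to single bonds.

What should the saddle point look like? The forecaster expected one cyclic array of O1, C2, C3, C7, O5 and C9, with C9 partly bonded to both oxygens at once. The forecaster judged the two ends of the chain to be close twins, a methyl group on C2 and an ethyl group on C7. It reasoned that the fluorine on C3 would affect both forms nearly equally. The forecaster concluded that the shift would be nearly degenerate and that the transition state should be central. C9 should stand roughly midway between O1 and O5.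

How long should the two partial bonds be? Both were expected to be stretched beyond a normal ester carbon-oxygen bond. A small asymmetry should remain, with O5-C9 a little longer than O1-C9. The forecaster reasoned that the ketone oxygen would be the weaker nucleophile.

What should the shift cost? The forecaster reasoned that the acyl carbon would have to go pseudo-tetrahedral with its carbonyl partly deconjugated. The enone should also give up some conjugation in the twisted ring. No charge separation should be needed. The forecaster judged the barrier from those costs.

Now to the calculation, and to the shape of the path. How many stages does it have? The path has a single stage.

Take the new bond to O5. The computed path has an O5-C9 distance of 1.39 Å at the product end of the path and an O5-C9 distance of 1.76 Å at the transition state. The forecast of 1.96 Å for O5-C9 came out 0.20 Å too long.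

Then the old bond to O1. The calculation has an O1-C9 distance of 1.39 Å at the reactant end of the path and an O1-C9 distance of 1.76 Å at the transition state. The forecast of 1.90 Å for O1-C9 came out 0.14 Å too long, which counts as a hit. O5-C9 at the transition state, 1.76 Å, and O1-C9, 1.76 Å, are about the same.

How far have the bonds come at the saddle point? The bond orders are of Wiberg's kind, in the IAO basis and the charges are IAO charges, at B3LYP-D3(BJ)/def2-SVP. The two partial bonds carry a bond order of 0.45 for O5-C9 at the transition state and a bond order of 0.46 for O1-C9. The carbon chain carries a bond order of 1.32 for C7-C3 and a bond order of 1.32 for C3-C2. The two oxygen ends of the chain carry a bond order of 1.39 for C2-O1 and a bond order of 1.39 for O5-C7. O5-C9 stands at 46% of its change in bond order, and O1-C9 stands at 53% of its change in bond order. The two forming and breaking bonds have made 50% of their change in bond order on average. The blind forecast that the transition state would be central holds: this is a central transition state.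

How do the two ends of the path compare, and how high is the climb between them? Energies are given in enthalpy at ωB97M-V/def2-TZVP//B3LYP-D3(BJ)/def2-SVP in the gas phase, unless something else is named, and a barrier is counted from the minimum at the reactant end of the path. The step comes with a reaction energy of -0.8 kcal/mol in enthalpy between the minima at the two ends of the path at ωB97M-V/def2-TZVP//B3LYP-D3(BJ)/def2-SVP in the gas phase.

Does a surrounding medium move the climb? Going from the gas phase to the SMD (solvation model based on density) continuum model of acetonitrile at B3LYP-D3(BJ)/def2-SVP, in electronic energy, moves the barrier, counted from the reactant at its lowest located minimum, by 0.1 kcal/mol, which counts as about the same. For the other solvent, going from the gas phase to the SMD (solvation model based on density) continuum model of toluene at B3LYP-D3(BJ)/def2-SVP, in electronic energy, moves the barrier, counted from the reactant at its lowest located minimum, by 0.3 kcal/mol, which counts as about the same.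

Last comes the height itself, across the methods. On the geometries optimised at B3LYP-D3(BJ)/def2-SVP, the saddle point's and those of the minima on both sides, the barrier in enthalpy above the minimum at the reactant end of the path in the gas phase comes to 13.6 kcal/mol at B3LYP-D3(BJ)/def2-SVP, 13.5 kcal/mol at B3LYP/6-31G(d), 17.8 kcal/mol at M06-2X/6-311+G(d,p), 18.1 kcal/mol at M06-2X/def2-TZVP and 15.8 kcal/mol at ωB97M-V/def2-TZVP. The blind forecast of 26.0 kcal/mol for the barrier in enthalpy above the minimum at the reactant end of the path at ωB97M-V/def2-TZVP//B3LYP-D3(BJ)/def2-SVP in the gas phase came out 10.2 kcal/mol too high.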